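Two molecules, four paths. Every path starts from `C/C=C/C=C/OC(C)=O` and `C=CC(=O)C(F)(F)F`. I read the labels off `CC(=O)O/[CH:9]=[CH:2]/[CH:3]=[CH:8]/C`: C9 carries the acetoxy group, C8 carries the methyl group, and C2 and C3 stand between them. In `O=C(C(F)(F)F)[CH:1]=[CH2:6]`, C1 carries the trifluoroacetyl group and C6 is the methylene end. Two bonds form on each path, and a new ring closes. What differs is how the ends meet. Path 1 and path 2 join C8 to C6 and C9 to C1, as in `CC(=O)O/[CH:9]=[CH:2]/[CH:3]=[CH:8]/C.O=C(C(F)(F)F)[CH:1]=[CH2:6]>>CC(=O)O[C@H:9]1[CH:2]=[CH:3][C@@H:8](C)[CH2:6][C@H:1]1C(=O)C(F)(F)F`. Path 3 and path 4 join C8 to C1 and C9 to C6, as in `CC(=O)O/[CH:9]=[CH:2]/[CH:3]=[CH:8]/C.O=C(C(F)(F)F)[CH:1]=[CH2:6]>>CC(=O)O[C@@H:9]1[CH:2]=[CH:3][C@H:8](C)[C@H:1](C(=O)C(F)(F)F)[CH2:6]1`. On path 1 and path 2, the carbon with the trifluoroacetyl group ends up bonded to the carbon with the acetoxy group. On path 3 and path 4, it ends up bonded to the carbon with the methyl group. Within each pair the name changes: path 1 and path 3 are endo, path 2 and path 4 are exo. On all four, the reacting atoms form a ring of six atoms at the transition state, and the trifluoroacetyl carbonyl is s-cis to the C1-C6 double bond. The drawn bonds shift as well. C3-C2 rises to a double bond, while C8-C3, C2-C9 and C1-C6 each drop to a single bond.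

I have three things to settle. Does the pairing of the ends matter for the barrier? Does endo against exo matter? Of the two new bonds, which has come further on each path?

I walk each path up to its transition state, and I fix my terms for that: bond orders are Wiberg bond orders in the IAO basis and charges are IAO charges, at B3LYP-D3(BJ)/def2-SVP. I take path 1. The two forming bonds have made 32% of their change in bond order on average at the transition state of path 1. Now path 2. The two forming bonds have made 33% of their change in bond order on average at the transition state of path 2. Now path 3. The two forming bonds have made 33% of their change in bond order on average at the transition state of path 3. Now path 4. The two forming bonds have made 34% of their change in bond order on average at the transition state of path 4. Where along the paths do these saddle points sit? The transition state is early in all four paths.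

Now the heights. What follows is electronic energy at ωB97M-V/def2-TZVP on geometries from B3LYP-D3(BJ)/def2-SVP in the gas phase wherever nothing else is named, with each barrier counted from the separated molecules. I line up the four paths as the calculation has them. In rising order of the barrier in electronic energy above the separated molecules at ωB97M-V/def2-TZVP//B3LYP-D3(BJ)/def2-SVP in the gas phase: path 1, 8.6 kcal/mol; path 3, 10.7 kcal/mol; path 2, 14.0 kcal/mol; path 4, 15.8 kcal/mol.

Path 1 and path 3 are both endo and differ in how the ends meet. Path 1 is favoured over path 3, of the paths computed. The barrier in electronic energy above the separated molecules at ωB97M-V/def2-TZVP//B3LYP-D3(BJ)/def2-SVP in the gas phase of path 1 lies 2.1 kcal/mol below that of path 3. Path 1 and path 2 share their pairing and differ as endo and exo. The barrier in electronic energy above the separated molecules at ωB97M-V/def2-TZVP//B3LYP-D3(BJ)/def2-SVP in the gas phase of path 2 lies 5.4 kcal/mol above that of path 1. Across all four I note a range of 7.2 kcal/mol between the lowest and the highest value of the barrier in electronic energy above the separated molecules at ωB97M-V/def2-TZVP//B3LYP-D3(BJ)/def2-SVP in the gas phase in the series.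

Back to the transition states. Which new bond has come further on each path? At the transition state of path 1, C8-C6 is further along than C9-C1, with a synchronicity of 0.50 at the transition state of path 1. At the transition state of path 2, C9-C1 is less advanced than C8-C6, with a synchronicity of 0.58 at the transition state of path 2. At the transition state of path 3, C8-C1 is less advanced than C9-C6, with a synchronicity of 0.53 at the transition state of path 3. At the transition state of path 4, C9-C6 is further along than C8-C1, with a synchronicity of 0.54 at the transition state of path 4.

And the charges on the carbons that are joining? I set the two endo paths side by side. On C8 and C9, path 1 shows C8 with a charge of -0.10 e at the transition state of path 1 and C9 with a charge of 0.08 e. Path 3 shows C8 with a charge of -0.08 e at the transition state of path 3 and C9 with a charge of 0.07 e. On the other two carbons, path 1 shows C6 with a charge of -0.22 e at the transition state of path 1 and C1 with a charge of -0.23 e. Path 3 shows C1 with a charge of -0.22 e at the transition state of path 3 and C6 with a charge of -0.24 e.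

Now the reaction energies. Computed, I get a reaction energy on path 1 of -46.3 kcal/mol in electronic energy between the separate, relaxed molecules of the two sides at ωB97M-V/def2-TZVP//B3LYP-D3(BJ)/def2-SVP in the gas phase. Next comes a reaction energy on path 2 of -45.5 kcal/mol in electronic energy between the separate, relaxed molecules of the two sides at ωB97M-V/def2-TZVP//B3LYP-D3(BJ)/def2-SVP in the gas phase. Then I have a reaction energy on path 3 of -44.6 kcal/mol in electronic energy between the separate, relaxed molecules of the two sides at ωB97M-V/def2-TZVP//B3LYP-D3(BJ)/def2-SVP in the gas phase. The fourth is a reaction energy on path 4 of -47.0 kcal/mol in electronic energy between the separate, relaxed molecules of the two sides at ωB97M-V/def2-TZVP//B3LYP-D3(BJ)/def2-SVP in the gas phase. Does the reaction energy go along with the barrier here?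

Among the four paths, in two of the three pairs that differ in both, the lower barrier in electronic energy above the separated molecules at ωB97M-V/def2-TZVP//B3LYP-D3(BJ)/def2-SVP in the gas phase goes with the higher reaction energy between the separate, relaxed molecules of the two sides, in the other one with the lower: the two do not go one way together; in three further pairs the barrier differs though the reaction energy does not.

Last, I take the barrier at the level of the geometries. I find a 0.4 kcal/mol barrier in electronic energy above the separated molecules at B3LYP-D3(BJ)/def2-SVP in the gas phase on path 1. Next comes a 5.2 kcal/mol barrier in electronic energy above the separated molecules at B3LYP-D3(BJ)/def2-SVP in the gas phase on path 2. Then I have a 3.1 kcal/mol barrier in electronic energy above the separated molecules at B3LYP-D3(BJ)/def2-SVP in the gas phase on path 3. The fourth is a 7.5 kcal/mol barrier in electronic energy above the separated molecules at B3LYP-D3(BJ)/def2-SVP in the gas phase on path 4.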